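`Clc1ccccc1/[CH:1]=[CH:5]\[CH2:8][O:7][CH:4]=[CH2:6]`

The bonds change within a ring of six reacting atoms at the saddle point, C1, C5, C8, O7, C4 and C6, and this ring has the chair shape. In the reactant `Clc1ccccc1/[CH:1]=[CH:5]\[CH2:8][O:7][CH:4]=[CH2:6]` these six atoms form an open chain. C1 carries the chlorophenyl group and is doubly bonded to C5. C5 is joined to the methylene carbon C8, C8 to the ether oxygen O7, O7 to C4, and C4 is doubly bonded to the terminal methylene carbon C6. The two ends of the chain, C1 and C6, are not bonded.

The product `Clc1ccccc1[C@H:1]([CH2:6][CH:4]=[O:7])[CH:5]=[CH2:8]` tells what must happen. C6-C1 forms, and O7-C8 breaks. C4-O7 rises to a double bond, which makes the aldehyde group. C8-C5 rises to a double bond, which makes the vinyl group. C6-C4 drops to a single bond, and C5-C1 drops to a single bond. C1 ends with four different neighbours and is a stereocentre. One bond forms, one bond breaks, and four bonds change their order, all in the same step.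

The saddle point and the minima on both sides were optimised once, and every other level is a single point on those geometries. How high is the barrier of this step, and by how much does the number differ when another level is applied? For what comes next, the level is B3LYP-D3(BJ)/def2-SVP in the gas phase and the energies are given in electronic energy, unless something else is named; a barrier is counted from the reactant at its lowest located minimum.

The shifts are taken by the names of the levels, one after another. For the first of them, set against B3LYP-D3(BJ)/def2-SVP, M06-2X/def2-TZVP//B3LYP-D3(BJ)/def2-SVP raises the barrier, counted from the reactant at its lowest located minimum, by 7.9 kcal/mol, both in electronic energy in the gas phase. For the second, set against B3LYP-D3(BJ)/def2-SVP, PBE0-D3(BJ)/def2-TZVP//B3LYP-D3(BJ)/def2-SVP raises the barrier, counted from the reactant at its lowest located minimum, by 2.4 kcal/mol, both in electronic energy in the gas phase. For the third, set against B3LYP-D3(BJ)/def2-SVP, ωB97X-D/6-311+G(d,p)//B3LYP-D3(BJ)/def2-SVP raises the barrier, counted from the reactant at its lowest located minimum, by 6.1 kcal/mol, both in electronic energy in the gas phase.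

What are the barriers themselves? The geometry's own level yields a 29.7 kcal/mol barrier in electronic energy above the reactant at its lowest located minimum at B3LYP-D3(BJ)/def2-SVP in the gas phase. In the same order of levels as above, the single points give a 37.6 kcal/mol barrier in electronic energy above the reactant at its lowest located minimum at M06-2X/def2-TZVP//B3LYP-D3(BJ)/def2-SVP in the gas phase. Next stands a 32.1 kcal/mol barrier in electronic energy above the reactant at its lowest located minimum at PBE0-D3(BJ)/def2-TZVP//B3LYP-D3(BJ)/def2-SVP in the gas phase. The list of barriers closes with a 35.8 kcal/mol barrier in electronic energy above the reactant at its lowest located minimum at ωB97X-D/6-311+G(d,p)//B3LYP-D3(BJ)/def2-SVP in the gas phase.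

What does the exchange of an ether and two alkenes for an aldehyde and one alkene yield in energy? The optimised structures of the two sides give a -13.6 kcal/mol reaction energy in electronic energy between the separate, relaxed molecules of the two sides at B3LYP-D3(BJ)/def2-SVP in the gas phase. The single points then give a -12.8 kcal/mol reaction energy in electronic energy between the separate, relaxed molecules of the two sides at M06-2X/def2-TZVP//B3LYP-D3(BJ)/def2-SVP in the gas phase. Next comes a -14.6 kcal/mol reaction energy in electronic energy between the separate, relaxed molecules of the two sides at PBE0-D3(BJ)/def2-TZVP//B3LYP-D3(BJ)/def2-SVP in the gas phase. The remaining value is a -16.8 kcal/mol reaction energy in electronic energy between the separate, relaxed molecules of the two sides at ωB97X-D/6-311+G(d,p)//B3LYP-D3(BJ)/def2-SVP in the gas phase.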